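Start with the drawing: `CC(=O)N(C)[C:4]1=[CH:1][CH2:6]S[CH2:9]1>>CC(=O)N(C)[c:4]1[cH:1][cH:6]s[cH:9]1.[H][H]`. You have a five-membered ring with sulfur between C6 and C9, and a double bond between C1 and C4. C6 carries H6 and C9 carries H9. H6-H9 forms, and H6-C6 and C9-H9 break, in the same step. The acetyl(methyl)amino group stands on C4, and C4 is bonded to C9, so the group sits next to an atom that loses a bond. The one change comes at that position: the second member has an isobutyl group on C4, as in `CC(C)CC1=CCSC1`.

What would you expect from these structures? The forecaster expected the plain isobutyl group to do close to nothing to the barrier. The forecaster thought the nitrogen lone pair of the other group largely committed to the carbonyl. The forecaster pictured the transition state as a larger delocalized acceptor for whatever lone-pair density stayed available. It reasoned that the transition state should gain a little more from this group than the reactant. The forecaster concluded that the acetyl(methyl)amino member should have the lower barrier, and it guessed how wide the gap would be.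

What follows is electronic energy at ωB97M-V/def2-TZVP on geometries from B3LYP-D3(BJ)/def2-SVP in the gas phase, with each barrier counted from the reactant at its lowest located minimum, wherever nothing else is named. The blind forecast that the acetyl(methyl)amino member would have the lower barrier holds: the barrier in electronic energy above the reactant at its lowest located minimum at ωB97M-V/def2-TZVP//B3LYP-D3(BJ)/def2-SVP in the gas phase for the acetyl(methyl)amino member, 62.4 kcal/mol, is lower than that for the isobutyl member, 63.5 kcal/mol. From one member to the other, the calculation finds that the barrier in electronic energy above the reactant at its lowest located minimum at ωB97M-V/def2-TZVP//B3LYP-D3(BJ)/def2-SVP in the gas phase of the isobutyl member lies 1.1 kcal/mol above that of the acetyl(methyl)amino member. On the width of the gap, the blind forecast of 1.5 kcal/mol for the gap by which the acetyl(methyl)amino member would lie below the other, both barriers taken in electronic energy above the reactant at its lowest located minimum at ωB97M-V/def2-TZVP//B3LYP-D3(BJ)/def2-SVP in the gas phase, came out 0.4 kcal/mol too large, which counts as a hit.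

Now look at each transition state. By bond order is meant the Wiberg bond order in the IAO basis, at B3LYP-D3(BJ)/def2-SVP. C9-H9 sits on the carbon bonded to C4, and H6-C6 lies across the sulfur. How long are these two bonds? H6-C6 at the transition state of the acetyl(methyl)amino member, 1.54 Å, and C9-H9, 1.54 Å, are about the same, and H6-C6 and C9-H9 are about equally far along at the transition state of the acetyl(methyl)amino member. Now the isobutyl ring. H6-C6 at the transition state of the isobutyl member, 1.54 Å, and C9-H9, 1.54 Å, are about the same, and at the transition state of the isobutyl member, C9-H9 and H6-C6 are about equally far along.

What about the new bond, H6-H9, and the evenness of the whole change? The two members are about the same in the H6-H9 distance, the H6-C6 distance, the C9-H9 distance, the mean share of their change in bond order that the three forming and breaking bonds have made and the synchronicity, all at the transition state. Where on the path does this saddle point stand? The transition state is central in both members.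

Where does the step end? The ring comes out as `CC(=O)N(C)c1ccsc1`, beside `[H][H]`. For the two finished reactions, the reaction energy in electronic energy between the separate, relaxed molecules of the two sides at ωB97M-V/def2-TZVP//B3LYP-D3(BJ)/def2-SVP in the gas phase for the acetyl(methyl)amino member, 16.1 kcal/mol, and that for the isobutyl member, 16.3 kcal/mol, are about the same.

How far does the effect hang on the method? In the calculation, the barrier in electronic energy above the reactant at its lowest located minimum at B3LYP-D3(BJ)/def2-SVP in the gas phase for the acetyl(methyl)amino member, 59.0 kcal/mol, is lower than that for the isobutyl member, 60.4 kcal/mol.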